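`Fc1ccccc1[C:7]#[N+:5][S-:8].FC(F)(F)[C:2]#[CH:4]`

Note to self, starting from the drawings. Both reactions begin from a chain of carbon, nitrogen and sulfur, C7, N5 and S8, and the two ends of that chain are what react. In one member C7 carries a 2-fluorophenyl ring, `Fc1ccccc1C#[N+][S-]`; in the other it carries a methoxymethyl group, `COCC#[N+][S-]`. The partner is the same in both: `[CH:4]#[C:2]C(F)(F)F`, with the trifluoromethyl group on C2 and a hydrogen on C4. Labelled, the aryl case runs `Fc1ccccc1[C:7]#[N+:5][S-:8].FC(F)(F)[C:2]#[CH:4]>>Fc1ccccc1-[c:7]1[n:5][s:8][cH:4][c:2]1C(F)(F)F`. C7-C2 forms and S8-C4 forms in the same step. The drawn products are five-membered rings, `Fc1ccccc1-[c:7]1[n:5][s:8][cH:4][c:2]1C(F)(F)F` and `COC[c:7]1[n:5][s:8][cH:4][c:2]1C(F)(F)F`. The varied group stands directly on an atom that gains a bond. In the aryl group the fluorine sits on the ring position next to the one bonded to C7. In the methoxymethyl group a methylene stands between C7 and the ether oxygen.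

The forecaster reasoned that the alkyne would be electron-poor and would take electrons from the dipole. Whatever made the dipole a better donor should then bring the barrier down. Conjugation between the aryl ring and the carbon-nitrogen triple bond should stabilise the reactant, and part of it would be forfeited as C7 bends toward C2. The ortho fluorine was thought to make the dipole a poorer donor. The methoxymethyl group should have no conjugation to forfeit and only a mild inductive pull. The forecaster concluded that the methoxymethyl member would have the lower barrier, and it guessed how large the gap would be.

Energies are given in electronic energy at ωB97M-V/def2-TZVP//B3LYP-D3(BJ)/def2-SVP in the gas phase, unless something else is named, and a barrier is counted from the separated molecules. On the ordering of the pair, the blind forecast that the methoxymethyl member would have the lower barrier holds: the barrier in electronic energy above the separated molecules at ωB97M-V/def2-TZVP//B3LYP-D3(BJ)/def2-SVP in the gas phase for the methoxymethyl member, 5.1 kcal/mol, is lower than that for the 2-fluorophenyl member, 6.3 kcal/mol. For the size of the gap, the blind forecast of 1.5 kcal/mol for the gap by which the methoxymethyl member would lie below the other, both barriers taken in electronic energy above the separated molecules at ωB97M-V/def2-TZVP//B3LYP-D3(BJ)/def2-SVP in the gas phase, came out 0.3 kcal/mol too large, which counts as a hit. The barrier in electronic energy above the separated molecules at ωB97M-V/def2-TZVP//B3LYP-D3(BJ)/def2-SVP in the gas phase of the methoxymethyl member lies 1.2 kcal/mol below that of the 2-fluorophenyl member.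

Now the transition states, one question at a time. By bond order is meant the Wiberg bond order in the IAO basis, at B3LYP-D3(BJ)/def2-SVP. The group stands on C7. The bond to ask about is C7-C2, then S8-C4 at the sulfur end. The two members are about the same in the mean share of their change in bond order that the two forming bonds have made, the share of its change in bond order that C7-C2 has made and the share of its change in bond order that S8-C4 has made, all at the transition state. At the transition state of the methoxymethyl member, S8-C4 and C7-C2 are about equally far along. The transition state is early in both members.

Next, how evenly the two forming bonds change: the synchronicity at the transition state of the methoxymethyl member, 0.92, is larger than that at the transition state of the 2-fluorophenyl member, 0.84.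

The other end of the path is the closed ring in each member. The reaction energy in electronic energy between the separate, relaxed molecules of the two sides at ωB97M-V/def2-TZVP//B3LYP-D3(BJ)/def2-SVP in the gas phase for the methoxymethyl member, -95.0 kcal/mol, is lower than that for the 2-fluorophenyl member, -91.6 kcal/mol.

Last comes a second pair of barriers for the same two transition states. The barrier in electronic energy above the separated molecules at B3LYP-D3(BJ)/def2-SVP in the gas phase for the 2-fluorophenyl member, 2.8 kcal/mol, is higher than that for the methoxymethyl member, 0.4 kcal/mol.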